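The step `O=[c:3]1[o:5][c:9](-c2ccccc2)[n:8][n:6]1-c1ccco1>>O=[C:3]=[O:5].c1ccc([C:9]#[N+:8][N-:6]c2ccco2)cc1` asks for two bonds to be broken, C9-O5 and N6-C3, and for none to be made. Both belong to one five-membered ring, whose atoms run from C3 through O5, C9, N8 and N6 back to C3. C3 carries a carbonyl oxygen outside the ring and is bonded to O5 on one side and to N6 on the other. C9 bears the phenyl group and is joined to O5 and N8. N6 bears the furan ring, attached through the furan carbon next to the furan oxygen. The two nitrogens are neighbours, and their bond stays in place from one end of the step to the other.

Cutting C9-O5 and N6-C3 takes C3, O5 and the carbonyl oxygen out of the ring as one unit. That unit is carbon dioxide, `O=[C:3]=[O:5]`: C3 keeps its double bond to the carbonyl oxygen, and C3-O5 rises to a double bond. What remains is an open chain, `[C:9](#[N+:8][N-:6]c1ccco1)c1ccccc1`, running from the phenyl group through C9, N8 and N6 to the furan ring. As drawn, this chain has a triple bond between C9 and N8, a formal positive charge on N8 and a formal negative charge on N6. The reactant as drawn carries formal charges on none of its atoms. No hydrogen moves anywhere in the step, and no atom is added: one molecule becomes two. What does it cost to pull this ring apart?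

Energies are electronic, at B3LYP-D3(BJ)/def2-SVP; the barrier is counted from the minimum at the reactant end of the path; each number in a solvent rests on single points at the gas-phase geometries and is set against the gas phase; 0.5 kcal/mol or less counts as about the same. The path in question joins the intact five-membered ring at one end to the pair of product molecules at the other. For the loss of carbon dioxide from the ring, the calculation finds a barrier of 50.7 kcal/mol in the gas phase. In the conductor-like model acetonitrile lowers the barrier by 1.9 kcal/mol and toluene lowers it by 1.0 kcal/mol. In SMD acetonitrile lowers the barrier by 1.6 kcal/mol and toluene lowers it by 0.9 kcal/mol. Which of the two continuum models is used, the conductor-like one or SMD, moves the barrier by no more than 0.5 kcal/mol for either solvent. The phenyl and furan rings lie outside the labelled set and keep their bonds as drawn on both sides of the step. By charge is meant the IAO charge. The labelled atoms are the five ring atoms as drawn, namely the carbonyl carbon C3, the ring oxygen O5, the phenyl-bearing carbon C9, the nitrogen N8 and the furan-bearing nitrogen N6; C9-O5 and N6-C3 break, and C9-N8 and C3-O5 gain bond order. The labelled atoms bear about as much charge, whatever its sign, at the transition state as at the reactant end of the path. Of every 100 steps computed alike whose labelled atoms bear about as much charge, signs aside, at the transition state, acetonitrile in the conductor-like model lowers the barrier in 46, leaves it about the same in 36 and raises it in 18: this step is one of the 46 with the lower barrier; in SMD acetonitrile lowers this step's barrier. This step's gas-phase barrier is better taken from ωB97M-V/def2-TZVP, which on the same geometries gives 57.8 kcal/mol.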